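Which bonds have to be made and broken in `Cc1ccc(-[c:2]2[n:7][n:1][n:8](C)[n:9]2)o1>>Cc1ccc([C:2]#[N+:9][N-:8]C)o1.[N:7]#[N:1]`?

C2-N7 and N8-N1 have to break, and the atoms that end up joined by new multiple bonds are neighbours in the ring already. The step drawn here, read from left to right, is a loss of dinitrogen from a 2-substituted tetrazole to a nitrile imine.

The reactant has a five-membered ring of C2, N7, N1, N8 and N9: one carbon and four nitrogens. C2 is bonded to N7 and N9 and carries a furan ring, attached through a furan carbon next to the oxygen. The furan has a methyl group on its other carbon next to the oxygen. N8 is bonded to N1 and N9 and carries a methyl group. N1 and N7 are bonded to each other and bear no substituent, and N9 bears none either.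

With C2-N7 and N8-N1 gone, N1 and N7 leave as a separate molecule, dinitrogen, with N1-N7 drawn as a triple bond. In the other product the five-membered ring is gone: C2-N9 is drawn as a triple bond, N9 bears a formal positive charge, and N8, now bonded to N9 and its methyl group alone, bears a formal negative charge.

In this class one molecule passes through the saddle point; its barriers here are measured from the reactant at its lowest located minimum, at B3LYP-D3(BJ)/def2-SVP, on that level's own geometries and harmonic frequencies, the gas ideal at 1 atm, 298.15 K. Three terms lead from the electronic barrier to the free energy of activation: zero-point energy, thermal enthalpy, and minus the temperature times the entropy, each as a change. This step's barrier goes from 43.3 kcal/mol in electronic energy to 38.9 kcal/mol in free energy: by -4.4 kcal/mol. -1.4 kcal/mol is the entropy term by itself: translation and nearly all rotation of the single molecule carry through to the saddle point unchanged. In the 274 steps counted for this class the median correction is -4.7 kcal/mol, four in five from -5.1 kcal/mol to -4.1 kcal/mol; this step's correction lies inside that range. On a further step of the class take 4.7 kcal/mol off the electronic barrier and keep a margin of 0.6 kcal/mol: that held in at least four of five counted steps. For this step the median correction gives 38.6 kcal/mol, the computed barrier 38.9 kcal/mol: a gap of 0.3 kcal/mol, inside the margin.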